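How large is the barrier of this ring-opening step in two kinds of calculation, and what do I allow for on a next step of its kind?

Start with the drawing and the groups on the reacting atoms: `C=N[C@@H:2]1[CH-:1][N+:4]1=[CH2:8]>>C=N/[CH:2]=[CH:1]\[N:4]=[CH2:8]`. The steps of one class all share one pattern of changing bonds between the same elements; in this step a carbon-nitrogen bond breaks and a carbon-carbon single bond becomes a double bond; the members are steps that start from one molecule, taken from a public data set and computed anew. In the steps of one class the same bonds change and the same ones share an atom; the members have at most 10 non-hydrogen atoms.

The reactant is one neutral molecule with two formal charges, and both of them sit in a ring of three atoms: C1, C2 and N4. C1 carries the negative charge and one hydrogen. N4 carries the positive charge and, outside the ring, a double bond to C8, a methylene end. C2 is the stereocentre of the ring and the neighbour of both charged atoms; it bears one hydrogen and, outside the ring, an unlabelled nitrogen that is doubly bonded to a second methylene end. C2-N4 breaks, the ring opens, and C2-C1 rises to a double bond. New in the product `C=N/[CH:2]=[CH:1]\[N:4]=[CH2:8]` is that double bond in an open chain of six non-hydrogen atoms, drawn with its two nitrogens on the same side: C2 now bears the outer nitrogen and C1 bears N4, and no atom carries a formal charge.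

Electronic energies in the gas phase, barriers from the minimum at the reactant end of the path; both levels on geometries from B3LYP-D3(BJ)/def2-SVP. At B3LYP/def2-SVP this step's barrier is 6.8 kcal/mol, at B3LYP-D3(BJ)/def2-SVP 7.1 kcal/mol: a move by +0.3 kcal/mol. The 87 steps of its class computed alike show +0.2 kcal/mol in the median for that change, eight of ten between -0.1 kcal/mol and +0.5 kcal/mol: this step lies inside that span. In the median the class hardly moves, by +0.2 kcal/mol: what matters is the allowance; take the barrier at B3LYP/def2-SVP of a next step computed alike and add the median of its class; the barrier at B3LYP-D3(BJ)/def2-SVP should lie within 0.3 kcal/mol of that: in the class itself that held for eight of ten or more of the steps. If nothing is added, this step's barrier at B3LYP/def2-SVP is 0.3 kcal/mol off the one at B3LYP-D3(BJ)/def2-SVP; the sum with the median, 7.0 kcal/mol, is 0.1 kcal/mol off, within the allowance. This step belongs to the 87 steps counted.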